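Bonds to make and break, with the labels as in the drawing: `CO[C:3]([CH:2]=[CH2:1])=[CH2:8].C[N:6]=[O:5]>>CO[C:3]1=[CH:2][CH2:1][O:5][N:6](C)[CH2:8]1`. As drawn, from left to right, this step is a hetero-Diels-Alder reaction of a diene with a heterodienophile. Two bonds form, C8-N6 and C1-O5, and no bond breaks outright. The diene `[CH2:1]=[CH:2][C:3](=[CH2:8])OC` is a chain of four carbons, C1, C2, C3 and C8, with its double bonds at C2-C1 and C8-C3. C1 and C8 are unsubstituted methylene ends, and the methoxy group stands on the inner carbon C3. The heterodienophile `C[N:6]=[O:5]` has N6 double-bonded to O5, with a methyl group on N6. C2-C1, C8-C3 and N6-O5 each drop to a single bond, and C3-C2 rises to a double bond. The product `CO[C:3]1=[CH:2][CH2:1][O:5][N:6](C)[CH2:8]1` is a six-membered ring closed by the two new bonds: N6 now bears C8, O5 and its methyl group, and O5 bears N6 and C1. The saddle point is the endo one, with methyl as the reference group, and its reacting atoms form a ring of six atoms. One level throughout, B3LYP-D3(BJ)/def2-SVP, geometries and harmonic frequencies included; 298.15 K, ideal gases at 1 atm each; in this class two molecules meet at the saddle point; each barrier is taken from the separated molecules. To reach a free energy of activation the electronic barrier is corrected for zero-point energy, for thermal enthalpy and, through minus the temperature times its change, for entropy. +14.9 kcal/mol: that is the correction of this step, whose barrier is 5.0 kcal/mol in electronic energy and 19.9 kcal/mol in free energy. Two molecules become one unit at the saddle point, so free motion turns into vibration: the entropy term alone comes to +13.7 kcal/mol. 630 steps of the class are counted: their median correction is +15.1 kcal/mol, and four of five run from +14.2 kcal/mol to +15.9 kcal/mol; this step's correction lies inside that range. An estimate for a further step of the class: its electronic barrier and 15.1 kcal/mol on top, give or take 0.9 kcal/mol; at least four counted steps in five bear that out. Here: 20.1 kcal/mol by the sum, 19.9 kcal/mol by the calculation: 0.2 kcal/mol apart, inside the margin. On the same geometries the more reliable ωB97M-V/def2-TZVP gives this step an electronic barrier of 15.1 kcal/mol.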